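`C[NH:8][C:1]1=N[CH:6]1C.C[CH:3]=[CH2:5]`

Six atoms form the ring in which the bonds change at the saddle point: H8, N8, C1, C6, C3 and C5. Four of them come from `C[NH:8][C:1]1=N[CH:6]1C`, a three-membered ring that carries a methylamino group. The other two are the alkene carbons of `C[CH:3]=[CH2:5]`.

What has to happen inside this ring? C6-C1 breaks, and that opens the small ring of the first molecule. C6-C3 forms, which ties C6 to the methyl-bearing carbon of the alkene. N8-H8 breaks and C5-H8 forms, so the hydrogen passes from nitrogen to the methylene end, which turns into a methyl group. C3-C5 drops to a single bond, and N8-C1 rises to a double bond. C1 then holds two double bonds to nitrogen, one on each side, as drawn in the product `C[CH:3]([CH3:5])[CH:6](C)N=[C:1]=[N:8]C`.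

Where do the structures come from? The saddle point and the minima on both sides were optimised at B3LYP-D3(BJ)/def2-SVP; every other level enters as an energy evaluated on those structures. A convention is needed before any energy: what follows is electronic energy at B3LYP-D3(BJ)/def2-SVP in the gas phase wherever nothing else is named, with each barrier counted from the separated molecules.

How high is the climb at the level of the geometries? For this saddle point the calculation gives a barrier of 44.8 kcal/mol in electronic energy above the separated molecules at B3LYP-D3(BJ)/def2-SVP in the gas phase.

What does the same functional and basis set give once the pairwise correction is absent from its name? The answer is a barrier of 52.6 kcal/mol in electronic energy above the separated molecules at B3LYP/def2-SVP//B3LYP-D3(BJ)/def2-SVP in the gas phase. As for the difference, set against B3LYP-D3(BJ)/def2-SVP, B3LYP/def2-SVP//B3LYP-D3(BJ)/def2-SVP raises the barrier, counted from the separated molecules, by 7.8 kcal/mol, both in electronic energy in the gas phase.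

What comes with another functional and the triple-zeta basis set? On the same geometries the result is a barrier of 53.5 kcal/mol in electronic energy above the separated molecules at M06-2X/def2-TZVP//B3LYP-D3(BJ)/def2-SVP in the gas phase. Held beside the starting value, set against B3LYP-D3(BJ)/def2-SVP, M06-2X/def2-TZVP//B3LYP-D3(BJ)/def2-SVP raises the barrier, counted from the separated molecules, by 8.7 kcal/mol, both in electronic energy in the gas phase.

And the remaining level, on that same triple-zeta basis set? It returns a barrier of 54.1 kcal/mol in electronic energy above the separated molecules at ωB97M-V/def2-TZVP//B3LYP-D3(BJ)/def2-SVP in the gas phase. For this comparison, set against B3LYP-D3(BJ)/def2-SVP, ωB97M-V/def2-TZVP//B3LYP-D3(BJ)/def2-SVP raises the barrier, counted from the separated molecules, by 9.3 kcal/mol, both in electronic energy in the gas phase.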